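How hard is this step to climb, `C1CC1[C:7]1=[CH:8][CH:5]=[CH:6][CH2:9][S:2]1>>C1CC1[C:7](=[S:2])/[CH:8]=[CH:5]\[CH:6]=[CH2:9]`, and what does its transition state look like?

The forecaster pictured a single cyclic shift of electrons through the six-membered array of the ring, with no charge separation. As drawn, from left to right, this step is a six-electron ring opening of a 2H-thiopyran, in which the bond from sulfur to the saturated ring carbon breaks, to an open-chain thiocarbonyl compound with a cis middle double bond.

Let us read the structures slowly, since everything else starts from them. The reactant `[CH:5]1=[CH:6][CH2:9][S:2][C:7](C2CC2)=[CH:8]1` is a six-membered ring holding one sulfur atom, and a cyclopropyl group hangs from that ring. The cyclopropyl group stands on C7, and S2 is joined to both C7 and C9. C9 is the saturated ring carbon, with two hydrogens on it. In the reactant, double bonds join C7 to C8 and C5 to C6. In the product `[CH2:9]=[CH:6]/[CH:5]=[CH:8]\[C:7](=[S:2])C1CC1` the chain is open, the cyclopropyl group still stands on C7, and C9 has become a methylene end. So S2-C9 breaks. S2-C7 rises to a double bond, C9-C6 rises to a double bond, and C5-C8 rises to a double bond. C6-C5 drops to a single bond, and C8-C7 drops to a single bond.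

Now take the reasoning a step further, as the forecaster did. The forecaster reasoned that the thiocarbonyl group gained in the open chain would carry a weak pi bond, since sulfur should overlap poorly with carbon. It reasoned that the open product would also lose the conjugation of the diene with the sulfur lone pair, a conjugation it mistook for cyclic, though the saturated C9 breaks the loop. The opening should therefore be clearly uphill in enthalpy, and the forecaster expected the entropy of the more flexible open chain to pay back only part of that. The cyclopropyl group was thought to be a modest donor toward the developing thiocarbonyl carbon. It should ease the climb somewhat without changing the character of the step. The forecaster assumed that the new methylene end would get no help from any substituent. The forecaster argued that an uphill step of this sort should have a transition state that looks like the product. The breaking sulfur-carbon bond was expected to stand well past a normal single bond and short of full separation there. The forecaster concluded that the transition state would be late on the way to the open thiocarbonyl compound.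

Now for the calculation, and one convention to keep in mind: unless the sentence names something else, read every energy as free energy (low modes after Grimme, 1 M) at ωB97M-V/def2-TZVP on geometries from B3LYP-D3(BJ)/def2-SVP in the gas phase and every barrier as measured from the minimum at the reactant end of the path. Compare the two ends of the path first, where the open chain comes with a reaction energy that comes to 22.0 kcal/mol in free energy (low modes after Grimme, 1 M) between the minima at the two ends of the path at ωB97M-V/def2-TZVP//B3LYP-D3(BJ)/def2-SVP in the gas phase. The step itself requires a barrier that comes to 30.4 kcal/mol in free energy (low modes after Grimme, 1 M) above the minimum at the reactant end of the path at ωB97M-V/def2-TZVP//B3LYP-D3(BJ)/def2-SVP in the gas phase. The blind forecast of 31.0 kcal/mol for the barrier in free energy (low modes after Grimme, 1 M) above the minimum at the reactant end of the path at ωB97M-V/def2-TZVP//B3LYP-D3(BJ)/def2-SVP in the gas phase was 0.6 kcal/mol too high, which counts as a hit. The path has a single stage.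

Next, the bond that breaks. The optimised structures have S2-C9 at 1.83 Å at the reactant end of the path and S2-C9 at 2.56 Å at the transition state. The forecast of 2.45 Å for S2-C9 was 0.11 Å too short, which counts as a hit.

To look inside the saddle point we need one more convention: bond orders are Wiberg bond orders in the IAO basis and charges are IAO charges, at B3LYP-D3(BJ)/def2-SVP. On sulfur the calculation pairs 0.14 e on S2 at the reactant end of the path with -0.09 e on S2 at the transition state. At the other end of that bond stand -0.31 e on C9 at the reactant end of the path and -0.20 e on C9 at the transition state. The breaking bond retains a bond order of 0.34 for S2-C9. S2-C9 stands at 71% of its change in bond order. Around the ring the saddle point has a bond order of 1.49 for S2-C7, a bond order of 1.55 for C9-C6 and a bond order of 1.48 for C5-C8. The bonds drawn double in the reactant's ring carry a bond order of 1.33 for C6-C5 and a bond order of 1.31 for C8-C7. As for where the saddle point stands on the path, the blind forecast that the transition state would be late holds: the transition state is late.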